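Student: Which bonds have to be made and broken in `C[N+:6](C)([O-:7])[CH2:9]/[CH:2]=[CH:3]/c1cccc(Cl)c1>>C[N:6](C)[O:7][C@H:3](c1cccc(Cl)c1)[CH:2]=[CH2:9]`, and what does the molecule look like on each side?

Tutor: C3-O7 has to form and C9-N6 has to break. The step drawn here, read from left to right, is a [2,3]-Meisenheimer rearrangement of an allylic amine oxide. On the left stands one molecule, `C[N+:6](C)([O-:7])[CH2:9]/[CH:2]=[CH:3]/c1cccc(Cl)c1`, overall neutral, with a formal positive charge on the nitrogen N6 and a formal negative charge on the oxygen O7. Two methyl groups sit on N6, and its third carbon substituent is the allyl chain that begins at C9. C9 is a methylene carbon, and C2 and C3 share a double bond drawn trans. C3 carries a phenyl ring with a chlorine meta to the chain. On the right stands again one molecule, `[CH2:9]=[CH:2][C@H:3]([O:7][N:6](C)C)c1cccc(Cl)c1`, a hydroxylamine ether that carries no formal charges. The new bond C3-O7 stands at the aryl end of the allyl chain, and the lost bond C9-N6 stood at its other end. C3-C2 drops to a single bond and C2-C9 rises to a double bond, which makes C9 the terminal methylene of a vinyl group. C3 now bears a hydrogen, the aryl ring, the vinyl group and O7: four different groups, drawn in one configuration as a new stereocentre.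

The class is one in which one molecule becomes another; both reaction energies are taken between the reactant and the product, each at its lowest located minimum, the reactant side's energy being taken off the product side's; a single level serves throughout, B3LYP-D3(BJ)/def2-SVP in the gas phase, for geometries and harmonic frequencies too; for the free energies every species is an ideal gas at 1 atm and 298.15 K; the entropy term is minus the temperature times the change of entropy, product side less reactant side, a plus sign for entropy lost. A correction of -1.9 kcal/mol leads from this step's reaction energy of -12.5 kcal/mol in electronic energy to -14.4 kcal/mol in free energy. The entropy term alone comes to -1.2 kcal/mol: as many molecules leave as entered, and what changes is mostly vibration; zero-point energy and thermal enthalpy make up the other -0.7 kcal/mol of the correction. Over all 17,607 computed steps in which one molecule becomes another, whatever their class, none larger than 26 non-hydrogen atoms, the corrections have +0.1 kcal/mol as their median, and four in five of them lie from -1.6 kcal/mol to +3.1 kcal/mol; so the rule by the count of molecules reads, for a step of no known class: its electronic reaction energy unchanged, with 3.0 kcal/mol as the margin. Among 91 counted steps of this class the median correction is -1.8 kcal/mol; -2.5 kcal/mol to -1.0 kcal/mol holds four in five; this step lies inside that range. The class's rule gives a further step's reaction energy in free energy as its electronic reaction energy less 1.8 kcal/mol, and its margin is 0.8 kcal/mol (that range's widest reach from the median: at least four in five of the counted corrections are inside that margin); both margins are on the correction between the two kinds of energy, neither on the level's own error. This step by the count of molecules: -12.5 kcal/mol unchanged, against -14.4 kcal/mol from the calculation, a gap of 1.9 kcal/mol, inside the count's margin of 3.0 kcal/mol. The class's rule, worked likewise: -12.5 kcal/mol less 1.8 kcal/mol gives -14.3 kcal/mol, and that lies 0.1 kcal/mol from the computed -14.4 kcal/mol, inside the class's margin of 0.8 kcal/mol; here the class's rule comes nearer.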